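Notes to self on the methoxy shift in `[H]/N=[C:4]([O:1]C)/[C:6](C)=[CH:5]\C`, which gives `C[O:1][CH:5](C)[C:6](C)=[C:4]=N`. Start with what sits where. C4 is the imidate carbon: it carries the imine nitrogen with its hydrogen, the methoxy oxygen O1, and C6. C6 bears a methyl group and is drawn with a double bond to C5. C5 has one hydrogen and one methyl group. In the product O1, still carrying its own methyl, sits on C5, and C4 is the middle carbon of a cumulated unit between C6 and nitrogen.

Bond bookkeeping from the drawings. C5-O1 forms. C4-O1 breaks. C6-C5 drops to a single bond. C4-C6 rises to a double bond. The reacting atoms O1, C4, C6 and C5 make a ring of four atoms at the transition state.

Now what someone with only the structures would say. The forecaster reasoned that the migrating oxygen must give up its overlap with C4 ahead of gaining overlap with C5, so that C4-O1 would change before C5-O1. It reasoned that the oxygen in the reactant is stabilised by conjugation with the imine and the alkene, so that breaking its bond to C4 should be costly. The forecaster thought the product gives up that extended conjugation, and it expected a late transition state on those grounds. The forecaster judged that the methyl groups on C5 and C6 would help spread charge but should not create an intermediate, so the path was expected to run in one stage. For the height, the forecaster argued from the disfavoured four-membered shift and the lost conjugation.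

Conventions for everything below: unless something else is named, an energy here is an electronic energy at B3LYP-D3(BJ)/def2-SVP in the gas phase, and a barrier is counted from the minimum at the reactant end of the path; bond orders are Wiberg bond orders in the IAO basis.

Walk the path from the reactant end, watching where O1 stands relative to its two carbons. Near the start of the relevant stretch, at 2% of the stretch of the path in which the bonds change the electronic energy at B3LYP-D3(BJ)/def2-SVP in the gas phase is 36.0 kcal/mol above the minimum at the reactant end of the path, with C5-O1 at 2.31 Å (bond order 0.03), C4-O1 at 1.43 Å (0.95).

Next thing to look for is the top. The saddle point is located as follows: the transition state lies at 47% of the stretch of the path in which the bonds change. On that position, the blind forecast that the transition state would be late does not hold: judged by how far the bond changes have come, the transition state is central.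

How high is it? The climb along this path ends in a barrier in electronic energy above the minimum at the reactant end of the path at B3LYP-D3(BJ)/def2-SVP in the gas phase that comes to 69.6 kcal/mol. A single-point check on the same geometries yields a barrier in electronic energy above the minimum at the reactant end of the path at ωB97M-V/def2-TZVP//B3LYP-D3(BJ)/def2-SVP in the gas phase that comes to 71.7 kcal/mol. The blind forecast of 45.0 kcal/mol for the barrier in electronic energy above the minimum at the reactant end of the path at B3LYP-D3(BJ)/def2-SVP in the gas phase lies 24.6 kcal/mol under the calculated value.

Then the sequence of the two oxygen bonds. The midpoints are the thing to check: C5-O1 reaches half of its change at 47% of the stretch of the path in which the bonds change, and C4-O1 reaches half of its change at 48% of that stretch. As for which goes ahead, the blind forecast that C4-O1 would change before C5-O1 along the path stays open: the calculation does not settle it.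

Past the top, look again at O1 and its two distances on the product side: at 75% of the stretch of the path in which the bonds change the electronic energy at B3LYP-D3(BJ)/def2-SVP in the gas phase is 54.1 kcal/mol above the minimum at the reactant end of the path, with C5-O1 at 1.59 Å (bond order 0.81), C4-O1 at 1.94 Å (0.22).

Last item, the overall form of the profile: the blind forecast that the path would run in one stage holds: the path runs in one stage.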